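What does each atom do when these two molecules join?

Start at the reacting atoms of `[CH:7]#[N+:1][S-:4].CO[C:3]#[CH:8]>>CO[c:3]1[cH:7][n:1][s:4][cH:8]1`: on the left, a methoxy group sits on C3 of the alkyne, and the other alkyne carbon, C8, carries one hydrogen. As drawn, from left to right, this step is a 1,3-dipolar cycloaddition of a nitrile sulfide to an alkyne.

The carbon of the nitrile sulfide, C7, also carries one hydrogen and has a triple bond to N1. N1 bears a formal positive charge, and S4, at the other end of that molecule, a formal negative one. The right side is one neutral molecule, `CO[c:3]1[cH:7][n:1][s:4][cH:8]1`, with a formal charge on neither atom. Two bonds are new there. C7-C3 forms between the carbon end of the nitrile sulfide and the alkyne carbon with the methoxy group, and S4-C8 forms between the sulfur end and the alkyne carbon with the hydrogen. These two bonds close a five-membered ring of C3, C7, N1, S4 and C8. No drawn bond breaks. C7-N1 and C3-C8, triple bonds on the left, are each a double bond in a Kekulé drawing of the ring.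

Throughout this class two molecules become one; the two reaction energies told here are taken between the separate, relaxed molecules of the two sides, as the product side's energy less the reactant side's; everything here is at B3LYP-D3(BJ)/def2-SVP in the gas phase, the geometries and harmonic frequencies too; 298.15 K, every species an ideal gas at 1 atm. This step has an electronic reaction energy of -90.2 kcal/mol; in free energy it stands at -72.8 kcal/mol: a correction of +17.4 kcal/mol. By itself the entropy term is +13.8 kcal/mol: of two molecules' translation and rotation only one molecule's is left in the product; zero-point energy and thermal enthalpy make up the other +3.6 kcal/mol of the correction. Over all 22,021 computed steps in which two molecules become one, whatever their class, none larger than 28 non-hydrogen atoms, the median of the corrections is +18.1 kcal/mol and four in five fall between +16.1 kcal/mol and +19.7 kcal/mol; a step of an unknown class can go by this: add 18.1 kcal/mol to its electronic reaction energy, give or take 2.0 kcal/mol. That count is mostly of cycloadditions, though, and a whole class of any kind can lie outside its margin, often at about 15 kcal/mol. +17.4 kcal/mol is the median correction of 396 counted steps of this one class; four in five of them lie from +15.9 kcal/mol to +19.4 kcal/mol; the step told here stands inside that range. For a further step of the class: add 17.4 kcal/mol to its electronic reaction energy to obtain the one in free energy; margin 2.0 kcal/mol, as far as that range reaches from the median; a margin here is on the correction alone, not on the reaction energy's own accuracy. On this step, by the count of molecules alone, -90.2 kcal/mol plus 18.1 kcal/mol gives -72.1 kcal/mol, 0.7 kcal/mol from the computed -72.8 kcal/mol: inside the count's margin of 2.0 kcal/mol. With the class's median, -90.2 kcal/mol plus 17.4 kcal/mol, the estimate for this step, -72.8 kcal/mol, meets the computed value to the tenth; on this step the class's rule is the closer of the two.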